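The forecaster thought of a ring the moment it saw the two structures.

The step as drawn is `C[C:5](C)=[N+:1]=[N-:7].C[C:4](C)=[CH:8]OC(F)(F)F>>C[C:5]1(C)[N:1]=[N:7][C:4](C)(C)[CH:8]1OC(F)(F)F`. As drawn, from left to right, this step is a 1,3-dipolar cycloaddition of a diazo compound to an alkene. Partner A is `C[C:5](C)=[N+:1]=[N-:7]`, which bears N1, C5 and N7, and partner B is `C[C:4](C)=[CH:8]OC(F)(F)F`, which bears C4 and C8.

What can be read off the drawing? C5 carries two methyl groups and is bonded to N1, and N1 is bonded to N7, the other end of the chain. C4 also carries two methyl groups and is double-bonded to C8, which carries one hydrogen and the oxygen of the trifluoromethoxy group. Two bonds form, C5-C8 and N7-C4, while C5-N1 and C8-C4 each drop to a single bond. The product is a ring of five atoms, C5, N1, N7, C4 and C8, with a double bond between N1 and N7.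

Which end of each molecule should move in ahead of the other? The forecaster reasoned that the two methyl groups on C5 would make that carbon the more reactive end of the dipole. It thought the three fluorines would drain the oxygen lone pair, and that the hydrogen on C8 would keep that carbon accessible. The forecaster judged that C4 would be the harder terminus to reach, and that N7-C4 would trail C5-C8. The forecaster expected C5-C8 to have come on at the transition state and N7-C4 to be still long.

What should the climb cost? The forecaster reasoned that both new bonds would end at carbons that become quaternary. It judged that the alkene would be weakly polarised and the frontier-orbital match mediocre. It assumed that the entropic cost of bringing two molecules together would appear in full in the free energy. From these points the forecaster inferred a figure for the barrier.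

Where should the transition state sit? The forecaster pictured one bond partly formed and the other barely begun, with dipole and alkene only modestly distorted. It concluded that the transition state would be central.

Now the calculation, and the height of the barrier comes up for an answer. Unless something else is named, an energy here is a free energy (harmonic, 1 M) at PBE0-D3(BJ)/def2-TZVP on geometries from B3LYP-D3(BJ)/def2-SVP in the gas phase and a barrier is counted from the separated molecules. With the saddle point and the minima on both sides kept as optimised at B3LYP-D3(BJ)/def2-SVP, the barrier in free energy (harmonic, 1 M) above the separated molecules in the gas phase comes to 22.9 kcal/mol at B3LYP-D3(BJ)/def2-SVP, 24.6 kcal/mol at M06-2X/6-311+G(d,p), 28.2 kcal/mol at M06-2X/def2-TZVP, 22.8 kcal/mol at PBE0-D3(BJ)/def2-SVP and 25.6 kcal/mol at PBE0-D3(BJ)/def2-TZVP. The blind forecast of 27.0 kcal/mol for the barrier in free energy (harmonic, 1 M) above the separated molecules at PBE0-D3(BJ)/def2-TZVP//B3LYP-D3(BJ)/def2-SVP in the gas phase came out 1.4 kcal/mol too high, which counts as a hit. The step as a whole, from the two molecules to the ring, has a reaction energy that comes to -22.2 kcal/mol in free energy (harmonic, 1 M) between the separate, relaxed molecules of the two sides at PBE0-D3(BJ)/def2-TZVP//B3LYP-D3(BJ)/def2-SVP in the gas phase.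

How many stages does the path have? The path has a single stage. The reacting atoms form a ring of five atoms at its transition state.

How long are the two new bonds at that point? The optimised structure has C5-C8 measuring 2.26 Å at the transition state; the forecast of 2.20 Å for C5-C8 came out 0.06 Å too short, which counts as a hit. On the nitrogen side of the ring, the same structure has N7-C4 measuring 2.26 Å. The forecast of 2.60 Å for N7-C4 came out 0.34 Å too long. In the finished ring the calculation has C5-C8 measuring 1.55 Å at the product end of the path and N7-C4 measuring 1.50 Å.

Now the bonds themselves. By bond order is meant the Wiberg bond order in the IAO basis, by charge the IAO charge, at B3LYP-D3(BJ)/def2-SVP. How far have the two new ones come? The bond order of C5-C8 at the transition state, 0.32, and that of N7-C4, 0.28, are about the same. C5-C8 stands at 34% of its change in bond order at the transition state, and N7-C4 stands at 30% of its change in bond order. C5-C8 and N7-C4 are about equally far along at the transition state, and the structure carries a synchronicity of 0.93 at the transition state. On average the two forming bonds stand at 32% of their change in bond order at the transition state.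

What of the bonds that were there from the outset? The saddle point shows a C5-N1 bond order of 1.26, a C8-C4 bond order of 1.52 and an N1-N7 bond order of 2.25.

Does charge pass between the two molecules on the way up? In the calculation partner A has given up 0.11 e of charge at the transition state, and partner B has taken up 0.11 e of charge at the transition state.

And the place of the saddle point along the path? The blind forecast that the transition state would be central does not hold: this is an early transition state.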